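Groups first, straight off the drawing: `C[Si](C)(C)[N:9]=[N+:6]=[N-:5].C/[CH:8]=[CH:4]/[N+](=O)[O-]>>C[Si](C)(C)[N:9]1[N:6]=[N:5][C@H:8](C)[C@H:4]1[N+](=O)[O-]`. The step drawn here, read from left to right, is a 1,3-dipolar cycloaddition of an azide to an alkene. Left side: trimethylsilyl azide, a chain of three nitrogens, N9, N6 and N5. The trimethylsilyl group sits on N9, N6 carries the formal plus charge, and N5, the unsubstituted terminal nitrogen, carries the formal minus charge. The alkene partner is a nitropropene. C4 carries the nitro group and one hydrogen, C8 carries the methyl group and one hydrogen, and the two groups stand trans across the C4-C8 double bond. Right side: one molecule, a five-membered ring of N9, N6, N5, C8 and C4. N9-C4 forms, joining the silylated nitrogen to the nitro-bearing carbon. N5-C8 forms, joining the terminal nitrogen to the methyl-bearing carbon. N9-N6 drops to a single bond, and C4-C8 drops to a single bond. No link between two atoms is gone on the product side. The formal charges on N6 and N5 are gone, and the one double bond of the ring lies between N6 and N5. N9 ends up with three single bonds: to silicon, to N6 and to C4. C4 and C8 are stereocentres in the product, each with its hydrogen and its group from the alkene. One set of geometries, optimised at B3LYP-D3(BJ)/def2-SVP, serves both levels; the comparison is of electronic energies in the gas phase; each reaction energy is taken between the separate, relaxed molecules of the two sides. From B3LYP-D3(BJ)/def2-SVP to B3LYP-D3(BJ)/def2-TZVP this step's reaction energy goes from -25.4 kcal/mol to -17.2 kcal/mol; that is a shift of +8.2 kcal/mol. Over 636 counted steps of this class, shifts run from +6.1 kcal/mol to +8.1 kcal/mol in eight cases of ten, with a median of +6.8 kcal/mol; this step, one of those counted, lies over that span. On a further step of the class, add 6.8 kcal/mol to its reaction energy at B3LYP-D3(BJ)/def2-SVP to estimate the one at B3LYP-D3(BJ)/def2-TZVP, allowing 1.3 kcal/mol, that span's farthest reach from its median; that margin is on the change of level alone. For this step the rule yields -25.4 kcal/mol plus 6.8 kcal/mol, that is -18.6 kcal/mol, where B3LYP-D3(BJ)/def2-TZVP gives -17.2 kcal/mol, 1.4 kcal/mol away, outside the margin. On the same geometries the more reliable ωB97M-V/def2-TZVP gives this step a reaction energy of -28.2 kcal/mol.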